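A first thought on seeing `C/[C:9](=[CH:3]/[C:6](c1ccccc1Cl)=[O:2])[O:5][SiH3:7]>>C[C:9](/[CH:3]=[C:6](/c1ccccc1Cl)[O:2][SiH3:7])=[O:5]` goes to the silyl group. It stands on O5 on the left and on O2 on the right. As drawn, from left to right, this step is a 1,5-shift of a silyl group between the two oxygens of a silyl enol ether of a 1,3-dicarbonyl compound.

Which bonds have to change? O5-Si7 breaks and O2-Si7 forms. C9 carries the methyl group, C6 carries the chlorine-bearing phenyl ring, and C3 links the two. Between the two drawings, C9-O5 rises to a double bond and O2-C6 drops to a single bond. C6-C3 rises to a double bond, and C3-C9 drops to a single bond.

How hard should the shift be? The forecaster reasoned that silicon would readily expand its coordination. It also argued that the oxygen-silicon bonds would be strong in both directions. A silyl group with nothing but hydrogens on it should leave the silicon accessible, and that should help the barrier. From these points the forecaster reasoned toward a figure for the climb.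

What should the saddle point look like? The forecaster compared the two ends of the step. It reasoned that the aryl ring would stabilise the silyl enol ether on its side by conjugation, but that the ortho chlorine would twist the ring and weaken that conjugation. The forecaster concluded that the two minima would be close in energy. The transition state should then be central, with both silicon-oxygen distances stretched by similar amounts. The forecaster judged the methyl side a little better at stabilising the silyl ether than the twisted aryl side. It inferred a slightly endergonic direction, so it expected the forming O2-Si7 to be slightly longer than the breaking O5-Si7, but this mistakenly runs Hammond's postulate backwards: an uphill step points to a later saddle point, with the forming bond the shorter of the two.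

How high is the climb, then? What follows is free energy (low modes after Grimme, 1 atm) at ωB97M-V/def2-TZVP on geometries from B3LYP-D3(BJ)/def2-SVP in the gas phase wherever nothing else is named, with each barrier counted from the minimum at the reactant end of the path. Now the climb itself: the barrier in free energy (low modes after Grimme, 1 atm) above the minimum at the reactant end of the path in the gas phase, always with the saddle point and the minima on both sides as optimised at B3LYP-D3(BJ)/def2-SVP, comes to 4.9 kcal/mol at B3LYP-D3(BJ)/def2-SVP, 4.7 kcal/mol at B3LYP/6-31G(d), 3.8 kcal/mol at PBE0-D3(BJ)/def2-TZVP, 5.4 kcal/mol at ωB97X-D/def2-SVP and 5.2 kcal/mol at ωB97M-V/def2-TZVP. The blind forecast of 22.0 kcal/mol for the barrier in free energy (low modes after Grimme, 1 atm) above the minimum at the reactant end of the path at ωB97M-V/def2-TZVP//B3LYP-D3(BJ)/def2-SVP in the gas phase was 16.8 kcal/mol too high.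

And what separates the two ends of the path? The calculation returns a reaction energy in free energy (low modes after Grimme, 1 atm) between the minima at the two ends of the path at ωB97M-V/def2-TZVP//B3LYP-D3(BJ)/def2-SVP in the gas phase that comes to 0.2 kcal/mol.

Is the structure between them a genuine saddle point? The optimised geometry has a single imaginary frequency of 262i cm-1. Of the stretching of the two forming and breaking bonds in the imaginary mode, O2-Si7 makes up 49%.

How long are the two silicon-oxygen bonds? At the two ends of the path, the calculation has O5-Si7 measuring 1.72 Å at the reactant end of the path and O2-Si7 measuring 1.73 Å at the product end of the path. For the forming bond, the saddle point has O2-Si7 measuring 1.89 Å at the transition state. The forecast of 1.98 Å for O2-Si7 was 0.09 Å too long, which counts as a hit. The breaking bond appears in the same structure as O5-Si7 measuring 1.89 Å. The forecast of 1.92 Å for O5-Si7 was 0.03 Å too long, which counts as a hit. O2-Si7 at the transition state, 1.89 Å, and O5-Si7, 1.89 Å, are about the same.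

How far has the electronic change gone at that point? The charges are IAO charges and the bond orders are of Wiberg's kind, in the IAO basis, at B3LYP-D3(BJ)/def2-SVP. The two silicon-oxygen bonds show O2-Si7 with a bond order of 0.48 at the transition state and O5-Si7 with a bond order of 0.48. Along the carbon chain, the computed structure has C6-C3 with a bond order of 1.35 and C3-C9 with a bond order of 1.35. The two carbon-oxygen bonds appear as C9-O5 with a bond order of 1.39 and O2-C6 with a bond order of 1.36. The calculation assigns a charge of -0.53 e on O5 at the reactant end of the path, next to a charge of -0.47 e on O5 at the transition state. For the other oxygen it assigns a charge of -0.45 e on O2 at the reactant end of the path, next to a charge of -0.47 e on O2 at the transition state.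

Where, then, does the saddle point stand on the path? O2-Si7 has covered 61% of the way to its product bond order, and O5-Si7 has covered 40% of the way to its product bond order. The two forming and breaking bonds have made 51% of their change in bond order on average, with a synchronicity of 0.79 at the transition state. The blind forecast that the transition state would be central holds: the saddle point is central.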